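In `COC(=O)C[C:8]#[N+:2][S-:7].NC(=O)[CH:3]=[CH2:9]>>COC(=O)C[C:8]1=[N:2][S:7][CH2:9][C@H:3]1C(N)=O` you have two bonds to make, C8-C3 and S7-C9, and none to break outright. What gives way in exchange? Two multiple bonds: C8-N2 drops to a double bond, and C3-C9 drops to a single bond.

Now read the partners one at a time. The nitrile sulfide is a chain of three atoms, C8, N2 and S7, with a triple bond between C8 and N2. As drawn, N2 bears a formal positive charge and S7 a formal negative charge. C8 carries a methylene group, and that methylene carries the methyl ester. In acrylamide, C3 and C9 are the two carbons of the double bond. C3 bears the primary amide group, and C9 is the methylene end.

Which end binds which? You can read that straight off the product: C8 binds C3, the carbon with the amide, and S7 binds C9, the methylene end. What does that make? Walk round the product and count: C8, N2, S7, C9, C3, and back to C8. That is a five-membered ring. N2 and S7 stay bonded to each other, and both are neutral as drawn, so the formal charges are gone. C3 is now a stereocentre. The ester chain and the amide stand on neighbouring ring atoms, C8 and C3, and no bond inside either group changes.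

And the transition state between these structures? In it, the calculation has the amide carbonyl group turned s-trans to the reacting C3-C9 double bond. So how high is the saddle point of this step?

Energies are electronic, at B3LYP-D3(BJ)/def2-SVP; the barrier is counted from the complex of the two partners; each number in a solvent rests on single points at the gas-phase geometries and is set against the gas phase; 0.5 kcal/mol or less counts as about the same. The calculation gives this step a barrier of 9.5 kcal/mol in the gas phase. The conductor-like model raises the barrier by 0.4 kcal/mol in acetonitrile and raises it by 0.2 kcal/mol in toluene: both count as about the same as in the gas phase. SMD raises the barrier by 0.6 kcal/mol in acetonitrile and raises it by 0.6 kcal/mol in toluene. For each solvent the two continuum models, the conductor-like one and SMD, give barriers within 0.5 kcal/mol of each other. The charges are IAO charges. The labelled atoms are C8, N2 and S7 of the nitrile sulfide and C3 and C9 of the acrylamide double bond, and at them C8-C3 and S7-C9 form, C8-N2 drops to a double bond and C3-C9 drops to a single bond. The labelled atoms bear about as much charge, whatever its sign, at the transition state as at the reactant end of the path: within 0.10 e. Of every 100 of the 8,461 steps computed alike whose labelled atoms bear about as much charge, signs aside, at the transition state, within 0.10 e, acetonitrile in the conductor-like model lowers the barrier in 54, leaves it about the same in 33 and raises it in 13: this step is one of the 33 with about the same barrier; in SMD acetonitrile raises this step's barrier.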